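Which groups sit on the atoms that react in `c1[c:3]c(c(C2CC2)nc1O[C@H](c1c(c(F)ccc1Cl)Cl)C)N(C[CH:6]=[CH2:1])C(CC(O)=O)=O>>C1C(c2c3[c:3](cc(O[C@H](c4c(c(ccc4Cl)F)Cl)C)n2)[C@@H:6]([CH2:1])CN3C(CC(O)=O)=O)C1`? C3 is a carbon of a pyridine ring and carries the radical. One ring neighbour of C3 bears the amide nitrogen, and the next ring carbon beyond that one bears a cyclopropyl group. The nitrogen also carries an acyl group that ends in a carboxylic acid, and it holds the allyl group through a methylene. C6 is the inner alkene carbon of that allyl group, and C1 is its terminal methylene.

Which bonds change? C6-C3 forms, and C1-C6 becomes a single bond. In the product the radical stands on C1. As drawn, the step is a five-membered ring closure by an aryl radical onto an allyl group.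

What would one expect from these structures? The forecaster reasoned that an aryl radical should be among the most reactive carbon radicals. It expected a strongly exothermic step, and it expected an early transition state with a long forming bond. The forecaster reasoned that the short tether should compress that bond slightly. It thought such cyclisations very fast, and it expected the barrier to show that.

How long are the two bonds at the saddle point? The optimised structure shows C6-C3 measuring 2.27 Å in the transition structure and C1-C6 at 1.35 Å at the transition state. For the alkene bond, the reactant has C1-C6 measuring 1.32 Å at the path's reactant end. The product has a C6-C3 length of 1.51 Å at the product end and C1-C6 at 1.48 Å at the product end of the path. The blind guess of 2.30 Å for C6-C3 at the saddle point ended up 0.03 Å too long.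

How high does the barrier lie? For the energies, counting starts at the path's first minimum, in gas-phase electronic energy. The coordinates and energies rest on a neural network potential named OrbMol v2. The calculation returns a 4.3 kcal/mol barrier. The blind forecast of 5.0 kcal/mol for the barrier was 0.7 kcal/mol too high. The barrier rests on a single starting conformer.

Where does the step end? The calculation closes the account with a reaction energy that comes to -31.4 kcal/mol from the first minimum to the last. The potential aims to copy ωB97M-V/def2-TZVPD.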